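`[CH2:2]=[N+:4]=[N-:3].COB(OC)[C:6]#[CH:5]`

Notes to self on one swapped group. Reading the drawings first: the alkyne `[CH:5]#[C:6]B(OC)OC` has a dimethoxyboryl group on C6 and a hydrogen on C5. The other partner is a diazo compound with C2 at its carbon end, N4 in the middle and N3 at the terminal position. In the hydrogen member that partner is `[CH2:2]=[N+:4]=[N-:3]`, with two hydrogens on C2. In the ethyl member it is `CC[CH:2]=[N+:4]=[N-:3]`, with one hydrogen and an ethyl group on C2. Everything else is identical. The whole ethyl reaction, with labels: `CC[CH:2]=[N+:4]=[N-:3].COB(OC)[C:6]#[CH:5]>>CC[C@@H:2]1[N:4]=[N:3][C:6](B(OC)OC)=[CH:5]1`.

The two new bonds are C2-C5 and N3-C6, and the product `CC[C@H:2]1[CH:5]=[C:6](B(OC)OC)[N:3]=[N:4]1` has a five-membered ring made of C2, C5, C6, N3 and N4. C2-N4 drops to a single bond and C5-C6 to a double bond in the same step. So the swapped group sits directly on an atom that gains a bond.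

What should the ethyl group do there? The forecaster reasoned that it would push electron density into the dipole and raise the dipole's filled orbital. That should narrow the gap to the empty orbital of the alkyne and strengthen the interaction at the transition state. The forecaster expected a cost as well, from the ethyl group bending as C2 pyramidalizes and from a more stabilized complex of the two partners. It judged that cost to be small with only a hydrogen on C5. The electronic gain should outweigh it. The forecaster concluded that the ethyl member would have the lower barrier and put a figure on the gap.

Unless something else is named, an energy here is an electronic energy at ωB97M-V/def2-TZVP on geometries from B3LYP-D3(BJ)/def2-SVP in the gas phase, and a barrier is counted from the complex of the two partners. On the direction, the blind forecast that the ethyl member would have the lower barrier holds: the barrier in electronic energy above the complex of the two partners at ωB97M-V/def2-TZVP//B3LYP-D3(BJ)/def2-SVP in the gas phase for the ethyl member, 14.5 kcal/mol, is lower than that for the hydrogen member, 16.0 kcal/mol. The blind forecast of 1.5 kcal/mol for the gap by which the ethyl member would lie below the other, both barriers taken in electronic energy above the complex of the two partners at ωB97M-V/def2-TZVP//B3LYP-D3(BJ)/def2-SVP in the gas phase, came out exactly right, which counts as a hit. With the ethyl group on C2, the barrier in electronic energy above the complex of the two partners at ωB97M-V/def2-TZVP//B3LYP-D3(BJ)/def2-SVP in the gas phase of the ethyl member lies 1.5 kcal/mol below that of the hydrogen member.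

Now the transition states, bond by bond. Bond orders are Wiberg bond orders in the IAO basis, at B3LYP-D3(BJ)/def2-SVP. The ethyl group stands on C2. The bond to ask about next is C2-C5, and its counterpart is N3-C6. For the ethyl member, C2-C5 is further along than N3-C6 at the transition state of the ethyl member. For the hydrogen member, C2-C5 is further along than N3-C6 at the transition state of the hydrogen member. Along the path, the transition state is early in both members. Set side by side, the two members are about the same in the mean share of their change in bond order that the two forming bonds have made, the share of its change in bond order that C2-C5 has made, the share of its change in bond order that N3-C6 has made and the synchronicity, all at the transition state.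

Then the far side of the path, the ring as drawn in the product. At that end, the reaction energy in electronic energy between the minima at the two ends of the path at ωB97M-V/def2-TZVP//B3LYP-D3(BJ)/def2-SVP in the gas phase for the hydrogen member, -48.3 kcal/mol, and that for the ethyl member, -48.3 kcal/mol, are about the same.

A second look at the two barriers: the calculation has a barrier for the ethyl member of 12.6 kcal/mol in electronic energy above the complex of the two partners at B3LYP-D3(BJ)/def2-SVP in the gas phase. Next to it stands a barrier for the hydrogen member of 13.2 kcal/mol in electronic energy above the complex of the two partners at B3LYP-D3(BJ)/def2-SVP in the gas phase.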